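`C[C:8](C)=[N+:2]=[N-:1].C[C:6]#[C:9]c1ccccn1`

Two methyl groups sit on C8, the carbon end of the diazo group, and N2 links it to the terminal nitrogen N1. The alkyne C6-C9 carries a methyl group on C6 and, on C9, a pyridine ring attached through the ring carbon next to the ring nitrogen. The reaction as drawn is `C[C:8](C)=[N+:2]=[N-:1].C[C:6]#[C:9]c1ccccn1>>C[C:8]1(C)[N:2]=[N:1][C:9](c2ccccn2)=[C:6]1C`. The step drawn here, read from left to right, is a 1,3-dipolar cycloaddition of a diazo compound to an alkyne. C8-C6 and N1-C9 are the new bonds, C8-N2 drops to a single bond, and C6-C9, drawn triple on the left, is drawn double on the right. The product holds a five-membered ring.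

The forecaster reasoned that the two methyl groups on C8 would raise the filled frontier orbital of the diazo unit. It expected the pyridine ring on C9 to lower the empty orbital of the alkyne. The forecaster judged that the methyl groups on C8 and C6 should cost some of this activation. The forecaster reasoned that two new sigma bonds in place of two pi bonds should make the step run downhill, and that conjugation of the new ring double bond with the pyridine ring should add to this. It expected the saturated ring carbon C8 to temper that release.

Unless the sentence names something else, read every energy as electronic energy at ωB97M-V/def2-TZVP on geometries from B3LYP-D3(BJ)/def2-SVP in the gas phase and every barrier as measured from the separated molecules. The calculation finds a barrier of 13.7 kcal/mol at ωB97M-V/def2-TZVP//B3LYP-D3(BJ)/def2-SVP in the gas phase, in electronic energy, above the separated molecules. Concerning the height of the climb, the blind forecast of 12.0 kcal/mol for the barrier in electronic energy above the separated molecules at ωB97M-V/def2-TZVP//B3LYP-D3(BJ)/def2-SVP in the gas phase proved 1.7 kcal/mol too low, which counts as a hit.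

Kind by kind, the same saddle point then shows a barrier of 14.7 kcal/mol at ωB97M-V/def2-TZVP//B3LYP-D3(BJ)/def2-SVP in the gas phase, in electronic energy with zero-point energy, above the separated molecules. Next in the series stands a barrier of 14.1 kcal/mol at ωB97M-V/def2-TZVP//B3LYP-D3(BJ)/def2-SVP in the gas phase, in enthalpy, above the separated molecules. Then comes a barrier of 27.8 kcal/mol at ωB97M-V/def2-TZVP//B3LYP-D3(BJ)/def2-SVP in the gas phase, in free energy (harmonic, 1 atm), above the separated molecules. The treatment of low modes after Grimme gives each vibration an entropy between that of a harmonic oscillator and that of a free rotor, closer to the rotor the softer the vibration, while zero-point energy and enthalpy stay harmonic. That treatment brings a barrier of 28.3 kcal/mol at ωB97M-V/def2-TZVP//B3LYP-D3(BJ)/def2-SVP in the gas phase, in free energy (low modes after Grimme, 1 atm), above the separated molecules. The other standard state gives a barrier of 26.4 kcal/mol at ωB97M-V/def2-TZVP//B3LYP-D3(BJ)/def2-SVP in the gas phase, in free energy (low modes after Grimme, 1 M), above the separated molecules. Its harmonic counterpart is a barrier of 25.9 kcal/mol at ωB97M-V/def2-TZVP//B3LYP-D3(BJ)/def2-SVP in the gas phase, in free energy (harmonic, 1 M), above the separated molecules.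

All of these counts start from the separated molecules. The two partners also form a complex at the reactant end of the path, and from that minimum the count comes to a barrier of 18.8 kcal/mol at ωB97M-V/def2-TZVP//B3LYP-D3(BJ)/def2-SVP in the gas phase, in electronic energy, above the complex of the two partners. Counted from the complex of the two partners the barrier in electronic energy at B3LYP-D3(BJ)/def2-SVP in the gas phase is 7.5 kcal/mol higher than counted from the separated molecules. Keep basis-set superposition in mind: with a double-zeta basis, partners that sit close use each other's basis functions, so the complex and the saddle point both come out a few kcal/mol too low relative to the separated molecules.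

The path closes with a -57.9 kcal/mol reaction energy at ωB97M-V/def2-TZVP//B3LYP-D3(BJ)/def2-SVP in the gas phase, in electronic energy, between the minima at the two ends of the path. The same two minima also give a -52.7 kcal/mol reaction energy at B3LYP-D3(BJ)/def2-SVP in the gas phase, in electronic energy, between the minima at the two ends of the path. A second zero brings a -63.0 kcal/mol reaction energy at ωB97M-V/def2-TZVP//B3LYP-D3(BJ)/def2-SVP in the gas phase, in electronic energy, between the separate, relaxed molecules of the two sides. The blind forecast of -42.0 kcal/mol for the reaction energy in electronic energy between the separate, relaxed molecules of the two sides at ωB97M-V/def2-TZVP//B3LYP-D3(BJ)/def2-SVP in the gas phase proved 21.0 kcal/mol too high.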